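`Fc1ccccc1[C:5]1=[C:9](Cl)[C@@H:1]2CC[C@H:3]1[C:8]2=[O:7]`

The ketone carbon C8 carries O7 and has two further bonds, one to C1 and one to C3. It forms a one-atom bridge between these two bridgehead carbons. C1 and C3 each carry one hydrogen and are also linked through two methylene groups. Next to C1 stands C9, which bears chlorine. Next to C3 stands C5, which bears an ortho-fluorophenyl group. C5 and C9 are joined by a double bond.

The step to follow is `Fc1ccccc1[C:5]1=[C:9](Cl)[C@@H:1]2CC[C@H:3]1[C:8]2=[O:7]>>[O+:7]#[C-:8].Fc1ccccc1[C:5]1=[CH:3]CC[CH:1]=[C:9]1Cl`.

The step drawn here, read from left to right, is a cheletropic loss of carbon monoxide from a cyclic ketone to a diene.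

C1-C8 and C3-C8 break, and C8 leaves with O7. C1-C9 rises to a double bond, C5-C3 rises to a double bond, C8-O7 rises to a triple bond, and C9-C5 drops to a single bond. The chlorine stays on C9 and the aryl group stays on C5.

How high is the saddle point of this step? A height needs a convention: the level is ωB97M-V/def2-TZVP//B3LYP-D3(BJ)/def2-SVP in the gas phase, the energies are given in electronic energy and a barrier is counted from the reactant at its lowest located minimum, unless something else is named. On that convention the step has a barrier of 39.8 kcal/mol in electronic energy above the reactant at its lowest located minimum at ωB97M-V/def2-TZVP//B3LYP-D3(BJ)/def2-SVP in the gas phase.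

What becomes of this figure once the vibrations of the molecule enter? The next entry is a barrier of 37.0 kcal/mol in electronic energy with zero-point energy above the reactant at its lowest located minimum at ωB97M-V/def2-TZVP//B3LYP-D3(BJ)/def2-SVP in the gas phase. Then comes a barrier of 37.5 kcal/mol in enthalpy above the reactant at its lowest located minimum at ωB97M-V/def2-TZVP//B3LYP-D3(BJ)/def2-SVP in the gas phase.

What does the free energy add to this? The free energy of activation is the free energy of the transition state minus that of the reactant, both at the same temperature and standard state. The harmonic treatment gives a barrier of 36.3 kcal/mol in free energy (harmonic, 1 atm) above the reactant at its lowest located minimum at ωB97M-V/def2-TZVP//B3LYP-D3(BJ)/def2-SVP in the gas phase. A different handling of the low modes gives a barrier of 36.6 kcal/mol in free energy (low modes after Grimme, 1 atm) above the reactant at its lowest located minimum at ωB97M-V/def2-TZVP//B3LYP-D3(BJ)/def2-SVP in the gas phase.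

Does the standard state move these figures? The harmonic treatment now gives a barrier of 36.3 kcal/mol in free energy (harmonic, 1 M) above the reactant at its lowest located minimum at ωB97M-V/def2-TZVP//B3LYP-D3(BJ)/def2-SVP in the gas phase. The other handling of the low modes gives a barrier of 36.6 kcal/mol in free energy (low modes after Grimme, 1 M) above the reactant at its lowest located minimum at ωB97M-V/def2-TZVP//B3LYP-D3(BJ)/def2-SVP in the gas phase.

What happens when the structures stay as they are and only the method for the energy changes? Here the answer comes level by level: with the saddle point and the minima on both sides kept as optimised at B3LYP-D3(BJ)/def2-SVP, the barrier in electronic energy above the reactant at its lowest located minimum in the gas phase comes to 37.1 kcal/mol at B3LYP-D3(BJ)/def2-SVP, 34.0 kcal/mol at B3LYP-D3(BJ)/def2-TZVP, 42.2 kcal/mol at ωB97X-D/6-311+G(d,p), 44.7 kcal/mol at ωB97X-D/def2-SVP and 39.8 kcal/mol at ωB97M-V/def2-TZVP.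

Which way does each level move from the one used for the geometries? For the first comparison, set against B3LYP-D3(BJ)/def2-SVP, B3LYP-D3(BJ)/def2-TZVP//B3LYP-D3(BJ)/def2-SVP lowers the barrier, counted from the reactant at its lowest located minimum, by 3.1 kcal/mol; both barriers are in electronic energy in the gas phase. In the second, set against B3LYP-D3(BJ)/def2-SVP, ωB97X-D/6-311+G(d,p)//B3LYP-D3(BJ)/def2-SVP raises the barrier, counted from the reactant at its lowest located minimum, by 5.1 kcal/mol; both barriers are in electronic energy in the gas phase. In the third, set against B3LYP-D3(BJ)/def2-SVP, ωB97X-D/def2-SVP//B3LYP-D3(BJ)/def2-SVP raises the barrier, counted from the reactant at its lowest located minimum, by 7.6 kcal/mol; both barriers are in electronic energy in the gas phase.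

Where does the step lead? The ring leaves as `Fc1ccccc1C1=CCCC=C1Cl`, and the bridge departs as `[C-]#[O+]`.

The step has a reaction energy that comes to 6.4 kcal/mol in electronic energy between the minima at the two ends of the path at ωB97M-V/def2-TZVP//B3LYP-D3(BJ)/def2-SVP in the gas phase.

The path shows a reaction energy that comes to 8.8 kcal/mol in electronic energy between the minima at the two ends of the path at B3LYP-D3(BJ)/def2-SVP in the gas phase.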